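The ring of `[O:2]=[C:9]1[CH2:1][C:7](c2cccc(Cl)c2)=[C:5](C(F)(F)F)[CH2:3]1` has five atoms. C9 carries the carbonyl oxygen O2 and stands between two methylene carbons, C1 and C3. C1 is joined to C7, which bears the chlorophenyl group. C3 is joined to C5, which bears the trifluoromethyl group, and C5 and C7 share the ring double bond. The reaction as drawn is `FC(F)(F)[C:5]1=[C:7](c2cccc(Cl)c2)[CH2:1][C:9](=[O:2])[CH2:3]1>>[O+:2]#[C-:9].FC(F)(F)[C:5]([C:7](c1cccc(Cl)c1)=[CH2:1])=[CH2:3]`. As drawn, from left to right, this step is a cheletropic loss of carbon monoxide from a cyclic ketone to a diene. In the drawing, C1-C9 and C3-C9 break, C9 leaves with O2, C9-O2 rises to a triple bond, C1-C7 and C5-C3 each rise to a double bond, and C7-C5 drops to a single bond.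

From the structures one would expect a high barrier, because two strong carbon-carbon bonds would have to stretch at once. The forecaster reasoned that the chlorophenyl group on C7 should lower that barrier a little by conjugating with the emerging diene, and that the trifluoromethyl group on C5 should lower it a little further. The forecaster expected C3-C9 to stretch ahead of C1-C9. It reasoned that delocalization over C3, C5 and C7 would then put the aryl group on a terminus, where it should help more than at the central position. The forecaster expected both bonds to break through a single transition state with no intermediate. The forecaster reasoned that a step this endothermic should have its transition state in the middle of the path.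

What follows is electronic energy at B3LYP-D3(BJ)/def2-SVP in the gas phase wherever nothing else is named, with each barrier counted from the minimum at the reactant end of the path. The charges are IAO charges and the bond orders are of Wiberg's kind, in the IAO basis. For the two bonds at C9, 23% into the stretch of the path in which the bonds change, the electronic energy at B3LYP-D3(BJ)/def2-SVP in the gas phase stands at 37.2 kcal/mol above the minimum at the reactant end of the path; C1-C9 is 1.80 Å long (bond order 0.78), C3-C9 is 1.79 Å long (0.78).

Where does the transition state lie? The transition state lies at 52% of the stretch of the path in which the bonds change. The blind forecast that the transition state would be central holds: judged by how far the bond changes have come, the transition state is central. The saddle point carries a barrier in electronic energy above the minimum at the reactant end of the path at B3LYP-D3(BJ)/def2-SVP in the gas phase that comes to 55.2 kcal/mol. Beside it stands a barrier in electronic energy above the minimum at the reactant end of the path at ωB97M-V/def2-TZVP//B3LYP-D3(BJ)/def2-SVP in the gas phase that comes to 56.1 kcal/mol. The blind forecast of 47.0 kcal/mol for the barrier in electronic energy above the minimum at the reactant end of the path at B3LYP-D3(BJ)/def2-SVP in the gas phase came out 8.2 kcal/mol too low.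

Do C1-C9 and C3-C9 change together or one after the other? The blind forecast that C3-C9 would change before C1-C9 along the path does not hold: along the path C1-C9 and C3-C9 change together. C1-C9 is half changed at 47% of the stretch of the path in which the bonds change, and C3-C9 is half changed at 47% of that stretch. As for the shape of the path, the blind forecast that the path would run in one stage holds: the path has a single stage.

Beyond the transition state, C9 is again the atom to watch, and 75% into the stretch of the path in which the bonds change, the electronic energy at B3LYP-D3(BJ)/def2-SVP in the gas phase stands at 48.5 kcal/mol above the minimum at the reactant end of the path; C1-C9 is 2.39 Å long (bond order 0.15), C3-C9 is 2.38 Å long (0.15). The point at 75% of that stretch is not the path's end: its energy stands 18.4 kcal/mol above the minimum at the product end of the path. The calculation gives a 30.1 kcal/mol reaction energy in electronic energy between the minima at the two ends of the path at B3LYP-D3(BJ)/def2-SVP in the gas phase. B3LYP-D3(BJ)/def2-SVP puts this step's reaction energy too high: on the same geometries ωB97M-V/def2-TZVP gives +24.5 kcal/mol.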